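Let us start with what stands on the board. The diene `C/[CH:5]=[CH:8]/[CH:9]=[CH2:3]` carries a methyl group on C5, while its other end, C3, is a plain methylene. Between them sit C8 and C9, each with one hydrogen. The alkene `N#C/[CH:2]=[CH:6]/Cl` has a cyano group on C2 and a chlorine on C6, on opposite sides of the double bond as drawn.

Now we join them. C3-C2 forms and C5-C6 forms, so the methyl-bearing carbon ends up bonded to the chlorine-bearing carbon, and the methylene end to the carbon with the cyano group. C3-C9, C8-C5 and C2-C6 each drop to a single bond, and C9-C8 rises to a double bond. What we draw at the end is the cyclohexene `C[C@H]1C=CC[C@H](C#N)[C@H]1Cl`, with methyl, chlorine and cyano on three neighbouring ring carbons. At the saddle point the reacting atoms form a ring of six atoms, and the approach we look at is the exo one. Its geometry, like those of the minima on both sides, was optimised at B3LYP-D3(BJ)/def2-SVP; every other level is a single point on these structures.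

What do we want to know? How high is the barrier, and how much does the number depend on the level we quote it at? Before any energy goes on the board we fix our convention: barriers are counted from the separated molecules; unless something else is named they are given in electronic energy, in the gas phase, at B3LYP-D3(BJ)/def2-SVP.

We take the shifts before the barriers. For the same functional name without the added term, in electronic energy in the gas phase, the change from B3LYP-D3(BJ)/def2-SVP to B3LYP/def2-SVP//B3LYP-D3(BJ)/def2-SVP raises the barrier, counted from the separated molecules, by 11.1 kcal/mol. Then we turn to the other level that we have, and in electronic energy in the gas phase, the change from B3LYP-D3(BJ)/def2-SVP to ωB97M-V/def2-TZVP//B3LYP-D3(BJ)/def2-SVP raises the barrier, counted from the separated molecules, by 6.0 kcal/mol.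

Now the barriers themselves, in the same order. At the geometry's own level we write down a barrier of 13.4 kcal/mol in electronic energy above the separated molecules at B3LYP-D3(BJ)/def2-SVP in the gas phase. Next to it goes a barrier of 24.5 kcal/mol in electronic energy above the separated molecules at B3LYP/def2-SVP//B3LYP-D3(BJ)/def2-SVP in the gas phase. The third entry for this saddle point is a barrier of 19.4 kcal/mol in electronic energy above the separated molecules at ωB97M-V/def2-TZVP//B3LYP-D3(BJ)/def2-SVP in the gas phase.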